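How far along its path does the saddle point of the step `CC(C)(C)O[C@:4]1(C)[CH:2]=[CH:8][CH2:9]1>>CC(C)(C)O/[C:4](C)=[CH:2]/[CH:8]=[CH2:9]` lie, and where does that stand among the steps of its class?

Four bonds change: C4-C9 breaks, C4-C2 rises to a double bond, C8-C9 rises to a double bond, and C2-C8 drops to a single bond. No bond forms between atoms that are unconnected in the reactant, so one bond breaks and three change their order. The reactant is `CC(C)(C)O[C@]1(C)C=CC1` and the product is `C=C/C=C(\C)OC(C)(C)C`. The step drawn here, read from left to right, is an electrocyclic ring opening of a cyclobutene.

In the reactant, the four-membered ring runs from C4 to C2, on to C8 and C9, and back to C4. C2 and C8 carry the one double bond of the ring, and each of them bears one hydrogen. C9 is a methylene carbon, bonded to C8 and to C4. C4 bears no hydrogen. Its four neighbours are C2, C9, a methyl group and the oxygen of a tert-butoxy group, all different, and it is drawn as a stereocentre. All the substituents of the ring therefore stand on C4, and the two ends of the breaking bond C4-C9 differ as drawn: C4 carries the methyl group and the tert-butoxy group, while C9 carries two hydrogens.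

In the product, the ring is gone and the four carbons form an open chain, a diene. C9 is its terminal methylene carbon, double-bonded to C8. C8 is joined by a single bond to C2, and C2 is double-bonded to C4. C4 is now the other end of the diene and keeps both of its groups, so the methyl group and the tert-butoxy oxygen stand on a carbon of a double bond. The product is an enol ether. The two structures are isomers. No hydrogen moves: C9 has two hydrogens on both sides of the arrow, and C2 and C8 have one each. The tert-butyl group on the oxygen takes part in none of the bond changes.

Counted from the minimum at the reactant end of the path, the energies are electronic, at B3LYP-D3(BJ)/def2-SVP in the gas phase; how far a bond has come is measured by the share made of its change in Wiberg bond order from end to end of the path. The barrier comes to 24.6 kcal/mol, the reaction energy to -14.4 kcal/mol. The saddle point has C4-C9 at 2.18 Å (bond order 0.51). The 210 steps of its class, computed alike, have a median of 45% for how far the breaking bond has come at the saddle point, and eight of ten lie between 41% and 49%; here it is 50%: this step lies at the upper edge of that span, within a point of its end. Of these steps the half with a reaction energy of -9.5 kcal/mol or under has its saddle points at a median of 46%, the other half at 43%: 3 points apart, the more downhill half the further along, but step by step no tie bears it out (a correlation of +0.08 between reaction energy and progress): in this class the two halves do not part clearly; this step is of the more downhill half. The 87 classes computed alike, cut in three by their median reaction energies: in the most downhill third (-107.9 kcal/mol to -31.5 kcal/mol) the classes' saddle points lie at a median of 27%, in the middle third at 39%, in the third at the uphill end (-9.5 kcal/mol to +39.7 kcal/mol) at 51%; this step's class, at -9.5 kcal/mol, is of the last third; for related steps textbooks know this direction, the more downhill the earlier the saddle point, as the Hammond postulate; inside this step's own class, as said, the halves do not show it. A next step of this step's class has 4 points to allow for around the class's median: eight of ten or more of its steps keep within that.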